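Student: How high is the barrier for splitting `[H]/N=C(CN)\C(N)=C/C` into `C=N` and `CCC(N)=C=N`, and what does the transition state look like?

Let us begin with what a forecaster could see, and what not. It had the drawn structures, the list of bonds that change, and the method to be used. It had no energy, no length and no bond order from the calculation. With labels the step reads `[H]/N=[C:6](\[C:9](N)=[CH:2]/C)[CH2:7][NH2:5]>>[NH:5]=[CH2:7].C[CH2:2][C:9](N)=[C:6]=N`.

The structures alone already say a good deal. H5 sits on the amino nitrogen N5, N5 is bonded to the methylene carbon C7, and C7 is bonded to the imine carbon C6. C6 carries C9, and C9 is drawn with a double bond to C2. These six atoms make up the ring of the transition state. Within it C2-H5 forms, N5-H5 breaks and C7-C6 breaks. One fragment leaves with a double bond between N5 and C7, and the other keeps C6 as the middle carbon of a cumulated unit, while C9-C2 drops to a single bond.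

Now the reasoning toward the guesses. The forecaster pictured one cyclic shift of six electrons through this ring. It reasoned that a carbon-carbon single bond and a bond from nitrogen to hydrogen would have to stretch before the new bonds could pay anything back. The forecaster thought that several features should soften this cost. It argued that the bond from N5 to H5 would be weaker than one from carbon to hydrogen, and that the lone pair on N5 should help the new double bond to C7. It reasoned that the amino group on C9 would make C2 a good place for the hydrogen to land. The forecaster judged the cumulated product to be high in energy, and it concluded that the transition state should therefore lie in the middle of the path. It pictured the hydrogen roughly midway between N5 and C2, with the ring's carbon-carbon bond clearly stretched.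

Then comes the calculation itself. As for the course of the path, the path has a single stage. The geometry of the saddle point shows 1.23 Å for C2-H5 and 1.54 Å for N5-H5 and 1.98 Å for C7-C6 at the transition state. For scale, the starting minimum has N5-H5 measuring 1.02 Å at the reactant end of the path and C7-C6 measuring 1.52 Å. The motion across the saddle point has a single imaginary frequency of 725i cm-1.

A word on the measures used next: bond orders are Wiberg bond orders in the IAO basis and charges are IAO charges, at B3LYP-D3(BJ)/def2-SVP. By that measure the three forming and breaking bonds have made 63% of their change in bond order on average at the transition state. The calculation also gives a synchronicity of 0.91 at the transition state.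

For the energies a convention is needed: barriers are counted from the minimum at the reactant end of the path; unless something else is named they are given in electronic energy, in the gas phase, at ωB97M-V/def2-TZVP//B3LYP-D3(BJ)/def2-SVP. The calculation gives a barrier of 61.5 kcal/mol in electronic energy above the minimum at the reactant end of the path at ωB97M-V/def2-TZVP//B3LYP-D3(BJ)/def2-SVP in the gas phase. Across the three methods, on this one geometry the barrier in electronic energy above the minimum at the reactant end of the path in the gas phase comes to 55.0 kcal/mol at B3LYP-D3(BJ)/def2-SVP, 60.8 kcal/mol at M06-2X/def2-TZVP and 61.5 kcal/mol at ωB97M-V/def2-TZVP. From end to end the calculation gives a reaction energy of 32.4 kcal/mol in electronic energy between the minima at the two ends of the path at ωB97M-V/def2-TZVP//B3LYP-D3(BJ)/def2-SVP in the gas phase.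

That leaves the verdicts, item by item. On the barrier: the blind forecast of 38.0 kcal/mol for the barrier in electronic energy above the minimum at the reactant end of the path at ωB97M-V/def2-TZVP//B3LYP-D3(BJ)/def2-SVP in the gas phase came out 23.5 kcal/mol too low. On the place of the saddle point along the path: the blind forecast that the transition state would be central does not hold: the transition state is late. On the new bond to hydrogen: the blind forecast of 1.42 Å for C2-H5 at the transition state came out 0.19 Å too long. On the carbon-carbon bond of the ring: the forecast of 2.05 Å for C7-C6 came out 0.07 Å too long, which counts as a hit.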